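In `CC(=O)O/[CH:4]=[CH:1]/COC/[CH:5]=[CH:6]/[CH:3]=[CH2:7]>>CC(=O)O[C@H:4]1[CH2:7][CH:3]=[CH:6][C@@H:5]2COC[C@@H:1]21`, how far along the path does the saddle point lie, and where does that put this step among its like?

Start with the bonds that have to be made. Two new bonds form, C7-C4 and C5-C1. Nothing is cut apart in this step: the other four bonds on the list only change their order. C7-C3, C6-C5 and C4-C1 each drop to a single bond, and C3-C6 rises to a double bond.

As drawn, from left to right, this step is an intramolecular Diels-Alder reaction.

Now read the open chain atom by atom, starting at the acetate end. An acetoxy group, joined through its ester oxygen, sits on C4. C4 is double-bonded to C1, and each of these two carbons carries one hydrogen. C1 also carries a methylene group, which is bonded to an ether oxygen; that oxygen is bonded to a second methylene group, and this one is attached to C5. So the tether between C1 and C5 is three atoms long: methylene, oxygen, methylene. C5 is double-bonded to C6, C6 is singly bonded to C3, and C3 is double-bonded to the terminal carbon C7. These four carbons, C5, C6, C3 and C7, make up the diene, and the C4-C1 double bond is the other component. The two ends of the diene differ as drawn: C7 is a bare methylene end, while C5 carries the tether and one hydrogen. The inner carbons C6 and C3 carry one hydrogen each. The C4-C1 and C6-C5 double bonds are both drawn trans.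

Each new bond therefore has its own pairing. The new bond C7-C4 joins the bare methylene end to the carbon with the acetoxy group. The new bond C5-C1 joins the two carbons that hold the ends of the tether.

In the product, C4, C7, C3, C6, C5 and C1 form a six-membered ring, whose one double bond lies between C3 and C6. The new bond C5-C1 also closes a ring of five atoms: C5, methylene, oxygen, methylene, C1. The two rings share C5-C1. The acetoxy group stays on C4, and C7 is now a ring methylene between C4 and C3.

Counted from the minimum at the reactant end of the path, the energies are electronic, at B3LYP-D3(BJ)/def2-SVP in the gas phase; how far a bond has come is measured by the share made of its change in Wiberg bond order from end to end of the path. 21.2 kcal/mol is the barrier, -40.5 kcal/mol the reaction energy. At the saddle point C7-C4 measures 2.26 Å (bond order 0.35) and C5-C1 measures 2.23 Å (bond order 0.35). The 166 steps of its class, computed alike, have a median of 35% for how far the two forming bonds have come at the saddle point, and eight of ten lie between 33% and 38%; here it is 35% on the mean: this step lies inside that span. Of these steps the half with a reaction energy of -36.3 kcal/mol or under has its saddle points at a median of 34%, the other half at 37%: in this class the bonds have come less far at the saddle points of the more downhill steps; this step is of the more downhill half. Taken class by class, 87 classes computed alike: the classes' saddle points lie at a median of 27% in the third with the most downhill median reaction energies (-107.9 kcal/mol to -31.5 kcal/mol), 39% in the middle third, 51% in the third at the uphill end (-9.5 kcal/mol to +39.7 kcal/mol); this step's class, at -36.3 kcal/mol, belongs to the first third; for related steps textbooks know this direction, the more downhill the earlier the saddle point, as the Hammond postulate.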